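In the pyrone `C[c:2]1c(=O)o[cH:4][cH:8][cH:6]1`, C2 carries a methyl group and sits next to the lactone carbonyl, while C4 is bonded to the ring oxygen. In the alkyne `CO[C:5]#[CH:1]`, C5 carries the methoxy group and C1 is the terminal carbon. The reaction as drawn is `C[c:2]1c(=O)o[cH:4][cH:8][cH:6]1.CO[C:5]#[CH:1]>>CO[C:5]1=[CH:1][C@H:4]2OC(=O)[C@:2]1(C)[CH:6]=[CH:8]2`. As drawn, from left to right, this step is a Diels-Alder reaction of a 2-pyrone with an alkyne. Bonds C2-C5 and C4-C1 form in the same step, C5-C1 drops to a double bond, C2-C6 and C4-C8 drop to single bonds, and C6-C8 rises to a double bond.

From the structures one would expect the carbonyl to leave the pyrone electron-poor and the methoxy group to make the alkyne electron-rich. The forecaster reasoned that this pairing should put the barrier below that of an unactivated diene with an unactivated alkyne. The forecaster thought that donation from the methyl group should slightly counteract the acceptor character of the pyrone. The forecaster judged alkynes to be poorer partners than alkenes. It also reasoned that the pyrone would have to give up its ring delocalization, and that both costs should push the barrier up. For the reaction energy, the forecaster reasoned that exchanging pi bonds for two new sigma bonds should release energy. It thought that the lost stabilization of the pyrone and the bridged bicyclic product would temper that gain.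

What follows is electronic energy at ωB97M-V/def2-TZVP on geometries from B3LYP-D3(BJ)/def2-SVP in the gas phase wherever nothing else is named, with each barrier counted from the separated molecules. The climb to the saddle point is a barrier in electronic energy above the separated molecules at ωB97M-V/def2-TZVP//B3LYP-D3(BJ)/def2-SVP in the gas phase that comes to 22.2 kcal/mol. On the height of this climb, the blind forecast of 23.0 kcal/mol for the barrier in electronic energy above the separated molecules at ωB97M-V/def2-TZVP//B3LYP-D3(BJ)/def2-SVP in the gas phase lies 0.8 kcal/mol over the calculated value and counts as a hit.

The starting point of the count is a choice of its own. The two molecules also form a complex at the reactant end of the path, and that starting point gives a barrier in electronic energy above the complex of the two partners at ωB97M-V/def2-TZVP//B3LYP-D3(BJ)/def2-SVP in the gas phase that comes to 28.2 kcal/mol. The distance between the two zeros can be stated at the level of the geometries too. Counted from the complex of the two partners the barrier in electronic energy at B3LYP-D3(BJ)/def2-SVP in the gas phase is 8.3 kcal/mol higher than counted from the separated molecules. The depth of the complex is no sharp number here: in a double-zeta basis close partners borrow each other's basis functions, and that lowers both the complex and the transition state by a few kcal/mol against the separated molecules.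

The level of theory is the next choice to examine. With the saddle point and the minima on both sides kept as optimised at B3LYP-D3(BJ)/def2-SVP, the barrier in electronic energy above the separated molecules in the gas phase comes to 17.6 kcal/mol at B3LYP-D3(BJ)/def2-SVP, 21.2 kcal/mol at B3LYP-D3(BJ)/def2-TZVP, 21.0 kcal/mol at M06-2X/6-311+G(d,p), 15.3 kcal/mol at PBE0-D3(BJ)/def2-SVP and 22.2 kcal/mol at ωB97M-V/def2-TZVP. Each level can also be set against the one that supplied the geometries. In electronic energy in the gas phase, the change from B3LYP-D3(BJ)/def2-SVP to B3LYP-D3(BJ)/def2-TZVP//B3LYP-D3(BJ)/def2-SVP raises the barrier, counted from the separated molecules, by 3.6 kcal/mol, and in electronic energy in the gas phase, the change from B3LYP-D3(BJ)/def2-SVP to M06-2X/6-311+G(d,p)//B3LYP-D3(BJ)/def2-SVP raises the barrier, counted from the separated molecules, by 3.4 kcal/mol. In electronic energy in the gas phase, the change from B3LYP-D3(BJ)/def2-SVP to PBE0-D3(BJ)/def2-SVP//B3LYP-D3(BJ)/def2-SVP lowers the barrier, counted from the separated molecules, by 2.3 kcal/mol.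

What remains is where the step leads. The step has a reaction energy of -48.9 kcal/mol in electronic energy between the separate, relaxed molecules of the two sides at ωB97M-V/def2-TZVP//B3LYP-D3(BJ)/def2-SVP in the gas phase. The blind forecast of -28.0 kcal/mol for the reaction energy in electronic energy between the separate, relaxed molecules of the two sides at ωB97M-V/def2-TZVP//B3LYP-D3(BJ)/def2-SVP in the gas phase lies 20.9 kcal/mol over the calculated value. The path has a reaction energy of -42.8 kcal/mol in electronic energy between the minima at the two ends of the path at ωB97M-V/def2-TZVP//B3LYP-D3(BJ)/def2-SVP in the gas phase. The same path shows a reaction energy of -37.7 kcal/mol in electronic energy between the minima at the two ends of the path at B3LYP-D3(BJ)/def2-SVP in the gas phase.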